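I start with the groups on the reacting atoms of `CC(C)(C)[C@H]1C[C@@H:7]2[CH:6]=[N:2][C@@:8]1(C)[N:9]=[N:3]2`. C8 carries a methyl group. It also carries N9 and N2, and its fourth neighbour is the ring carbon that bears the tert-butyl group. C7 carries one hydrogen. Its other neighbours are N3, C6 and a methylene carbon, and that methylene is joined to the same tert-butyl-bearing carbon. So C7 and C8 are the two bridgeheads. Three bridges join them: N3 and N9 with their double bond, C6 and N2 with theirs, and the two saturated carbons.

I write the whole step down: `CC(C)(C)[C@H]1C[C@@H:7]2[CH:6]=[N:2][C@@:8]1(C)[N:9]=[N:3]2>>CC(C)(C)[C@H]1C[CH:7]=[CH:6][N:2]=[C:8]1C.[N:3]#[N:9]`. As drawn, from left to right, this step is a retro-Diels-Alder loss of dinitrogen from the bicyclic adduct of an azine and an alkene.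

Now the bonds. C8-N9 breaks. N3-C7 breaks. That frees N3 and N9 as `[N:3]#[N:9]`. What remains is a single ring, `C[C:8]1=[N:2][CH:6]=[CH:7]C[C@@H]1C(C)(C)C`. C7-C6 rises to a double bond. C8-N2 rises to a double bond. C6-N2 drops to a single bond. N9-N3 ends as a triple bond. The methyl group stays on C8. The hydrogen stays on C7. The tert-butyl group stays on its carbon.

That settles the drawing. I turn to the calculation. What follows is electronic energy at B3LYP-D3(BJ)/def2-SVP in the gas phase wherever nothing else is named, with each barrier counted from the minimum at the reactant end of the path. Charges are IAO charges and bond orders are Wiberg bond orders in the IAO basis. The path runs in one stage.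

I keep my eyes on C8-N9 and N3-C7 on the climb. 26% into the stretch of the path in which the bonds change, the electronic energy at B3LYP-D3(BJ)/def2-SVP in the gas phase stands at 7.7 kcal/mol above the minimum at the reactant end of the path; C8-N9 is 1.80 Å long (bond order 0.59), N3-C7 is 1.83 Å long (0.58).

Where does the transition state lie? The transition state comes at 28% of the stretch of the path in which the bonds change.

How high is the climb to it? It comes out as a 7.8 kcal/mol barrier in electronic energy above the minimum at the reactant end of the path at B3LYP-D3(BJ)/def2-SVP in the gas phase. Right beside it stands an 11.2 kcal/mol barrier in electronic energy above the minimum at the reactant end of the path at ωB97M-V/def2-TZVP//B3LYP-D3(BJ)/def2-SVP in the gas phase.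

How far have the two breaking bonds come at that saddle point? The two breaking bonds have made 39% of their change in bond order at the transition state, on average: by that measure (under 40% early, over 60% late) it is early; where it lies on the way, in per cent of the stretch, is another measure.

Do C8-N9 and N3-C7 change together, or one after the other? Along the path N3-C7 and C8-N9 change together. I check that bond by bond. N3-C7 and C8-N9 are about equally far along at the transition state. On the way down, N3-C7 is half changed at 34% of the stretch of the path in which the bonds change, and C8-N9 is half changed at 35% of that stretch.

Then I return to C8-N9 and N3-C7. 99% into the stretch of the path in which the bonds change, the electronic energy at B3LYP-D3(BJ)/def2-SVP in the gas phase stands at 20.8 kcal/mol below the minimum at the reactant end of the path; C8-N9 is 2.46 Å long (bond order 0.05), N3-C7 is 2.56 Å long (0.05).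

The point at 99% of that stretch is not the path's end: its energy stands 11.4 kcal/mol above the minimum at the product end of the path. The step as a whole comes to a -32.2 kcal/mol reaction energy in electronic energy between the minima at the two ends of the path at B3LYP-D3(BJ)/def2-SVP in the gas phase.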